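Which bonds are made and which are reduced in order in `Br[C:5]#[N+:3][O-:8].C[C:4](C)=[N:1]C(F)(F)F>>C[C:4]1(C)[O:8][N:3]=[C:5](Br)[N:1]1C(F)(F)F`, and how high is the barrier of that step? The step drawn here, read from left to right, is a 1,3-dipolar cycloaddition of a nitrile oxide to an imine.

Two bonds have to be made: C5-N1 and O8-C4. Two multiple bonds of the reactants have to give up order: C5-N3, drawn as a triple bond, drops to a double bond, and N1-C4, drawn as a double bond, drops to a single bond. No bond is lost outright. The nitrile oxide `[O-:8][N+:3]#[C:5]Br` is a chain of three atoms, C5, N3 and O8, with a bromine atom on C5. C5 is joined to N3 by a triple bond and N3 to O8 by a single bond; N3 carries a formal positive charge and O8 a formal negative charge. The imine `C[C:4](C)=[N:1]C(F)(F)F` has its double bond between C4 and N1. C4 carries two methyl groups, N1 carries a trifluoromethyl group, and neither atom carries hydrogen. The two ends of the chain are the atoms that gain partners: C5 takes N1 and O8 takes C4, while N3 gains no new partner. The bromine atom, the two methyl groups and the trifluoromethyl group stay on the atoms that carry them in the reactants. At the saddle point the reacting atoms C5, N3, O8, C4 and N1 form a ring of five atoms.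

The product `C[C:4]1(C)[O:8][N:3]=[C:5](Br)[N:1]1C(F)(F)F` is a five-membered ring closed by the new bonds C5-N1 and O8-C4, and it holds no formal charges. C4 now bears O8 and N1 beside its two methyl groups, and C5 bears N1 beside its bromine atom.

B3LYP-D3(BJ)/def2-SVP for energies, geometries and harmonic frequencies alike, ideal gases at 298.15 K and 1 atm each; in this class two molecules meet at the saddle point, and barriers count from the separated molecules. A Gibbs free energy of activation adds to the electronic barrier the changes in zero-point energy, thermal enthalpy and, times minus the temperature, entropy. A correction of +13.9 kcal/mol leads from 5.0 kcal/mol in electronic energy to 18.9 kcal/mol in free energy. Two molecules become one unit at the saddle point, so free motion turns into vibration: the entropy term alone comes to +14.1 kcal/mol. 57 reactions of the class are counted: their median correction is +13.4 kcal/mol, and four of five run from +11.7 kcal/mol to +14.5 kcal/mol; here it lies inside that range. For a further reaction of the class: its electronic barrier plus 13.4 kcal/mol, margin 1.7 kcal/mol: enough in at least four of five counted reactions. 5.0 kcal/mol plus 13.4 kcal/mol makes 18.4 kcal/mol; computed: 18.9 kcal/mol; the gap, 0.5 kcal/mol, lies inside the margin.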